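`C[Si](C)(C)C[C-:3]([CH:4]=[CH2:1])[N+:9](C)=[CH2:5]>>C[Si](C)(C)C[C:3]1=[CH:4][CH2:1][CH2:5][N:9]1C`

`C[N+:9]([C-:3](c1ccccc1F)[CH:4]=[CH2:1])=[CH2:5]>>C[N:9]1[C:3](c2ccccc2F)=[CH:4][CH2:1][CH2:5]1`

Taken from left to right as drawn, the one reaction is a 1,5-electrocyclisation of a C-vinyl azomethine ylide and so is the other.

The two members differ at one spot, the group on C3: the (trimethylsilyl)methyl member carries a (trimethylsilyl)methyl group there, the 2-fluorophenyl member a 2-fluorophenyl group. On the left-hand side of each reaction stands an open chain with a formal minus charge on C3 and a formal plus charge on N9. C3 is bonded to N9 and to C4, C4 and C1 make up a vinyl unit, and N9 is double-bonded to the methylene carbon C5. On the right-hand side stands an uncharged five-membered ring of N9, C3, C4, C1 and C5. The new bond is C1-C5, which joins the two methylene ends and closes the ring. C4-C1 drops to a single bond, and N9-C5 drops to a single bond. C3-C4 rises to a double bond. On both sides the group sits on C3, an atom whose bond to C4 changes. From C3 it is two bonds through C4 to C1 and two bonds through N9 to C5. In the (trimethylsilyl)methyl member a methylene stands between C3 and the silicon. In the 2-fluorophenyl member the fluorine sits on the ring carbon next to the one bonded to C3.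

For both members the reaction energy is taken between the reactant and the product, each at its lowest located minimum, right-hand side less left-hand side; lower means further towards the negative; at 1.0 kcal/mol or less apart, two reaction energies are too close to call; neither the kind of energy nor the level changes: each number is an electronic reaction energy at B3LYP-D3(BJ)/def2-SVP; the structures of reactants and products were optimised once, in the gas phase, and both media use them. In the gas phase the (trimethylsilyl)methyl member shows a reaction energy of -39.1 kcal/mol, the 2-fluorophenyl member one of -36.6 kcal/mol: a difference of 2.5 kcal/mol, and the (trimethylsilyl)methyl member lies lower. The (trimethylsilyl)methyl member's reaction energy in a conductor-like polarizable continuum model of acetonitrile amounts to -37.2 kcal/mol, the 2-fluorophenyl member's to -35.7 kcal/mol; the difference comes to 1.5 kcal/mol, and the lower value belongs to the (trimethylsilyl)methyl member. On paper, the 2-fluorophenyl member's reaction forwards and the (trimethylsilyl)methyl member's backwards add up to an exchange, whose energy is the 2-fluorophenyl member's reaction energy less the (trimethylsilyl)methyl member's. From the gas phase to the conductor-like model of acetonitrile, +1.9 kcal/mol is the shift of the (trimethylsilyl)methyl member's reaction energy and +0.9 kcal/mol that of the 2-fluorophenyl member's; that takes the difference from +2.5 kcal/mol to +1.5 kcal/mol: a change of 1.0 kcal/mol. For 122 pairs from 78 reactions of the class, a pair's difference changes by a median of 0.7 kcal/mol, against 1.8 kcal/mol for a reaction energy alone, both as sizes; in eight pairs out of ten the change is 1.5 kcal/mol or less; 107 pairs can be ranked in the gas phase, and in the conductor-like model of acetonitrile the ranking is unchanged in 93, reversed in 1 and lost, as too close, in 13; this pair was itself counted. Looking ahead to the next pair of this class, no correction is applied: the difference in the gas phase is taken over in the conductor-like model of acetonitrile, and eight times out of ten that misses by 1.5 kcal/mol or less; of the 107 ranked pairs the ranking survives in 93; for a single reaction energy the median shift is 1.8 kcal/mol, two times the difference's 0.7 kcal/mol or more; what is measured is the change of medium, not the error of the continuum model. For this pair the rule is off by 1.0 kcal/mol, a miss within the 1.5 kcal/mol that covers eight pairs in ten; the (trimethylsilyl)methyl member stays the lower member, in the gas phase and in the conductor-like model of acetonitrile.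

How often such an estimate holds was counted on some computed cases of the class; for further cases it may hold less often.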